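`C[C:6]1=[CH:1][C:3](=O)[C@:5]1(C)c1ccoc1`

Which bonds among C1, C3, C5 and C6 have to be broken and remade in `C[C:6]1=[CH:1][C:3](=O)[C@:5]1(C)c1ccoc1>>C/[C:6]([CH:1]=[C:3]=O)=[C:5](/C)c1ccoc1`, and what does the calculation give for the barrier of this step and for the correction to it?

The step drawn here, read from left to right, is an electrocyclic ring opening of a cyclobutenone to a vinylketene.

The step has one bond that breaks, C3-C5, and three bonds that change order: C3-C1, C6-C5 and C1-C6. The reactant carries a carbocycle of four atoms. Around this ring the atoms run C6, C1, C3, C5 and back to C6. C6 bears a methyl group and is double-bonded to C1, which bears one hydrogen. C3 is the carbonyl carbon, double-bonded to its oxygen and single-bonded to C1 and C5. C5 is the saturated ring atom and the stereocentre as drawn. It bears a second methyl group and a furan ring, attached through a ring carbon that is separated from the furan oxygen by one further carbon. C5 has four carbon neighbours and no hydrogen.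

C3-C5 breaks, and the product has an open chain running C3, C1, C6, C5 in place of the four-atom ring. C3-C1 rises to a double bond, and C3 now bears two double bonds, one to C1 and one to its oxygen. C1-C6 drops to a single bond. C6-C5 rises to a double bond, with one methyl group on each of its two carbons, the two methyl groups drawn on opposite sides of it. C5 now bears the furan ring as a substituent on that double bond and is a stereocentre no longer.

Counted from the minimum at the reactant end of the path; in this class one molecule passes through the saddle point; all at B3LYP-D3(BJ)/def2-SVP in the gas phase, the geometries and harmonic frequencies too. Zero-point energy is what a molecule's vibrations keep at absolute zero; a barrier takes in its change from starting point to saddle point. This reaction's barrier: 25.1 kcal/mol in electronic energy, 23.7 kcal/mol with zero-point energy; the correction is -1.4 kcal/mol. Four in five of 96 counted reactions of the class show a correction from -1.8 kcal/mol to -1.4 kcal/mol, median -1.6 kcal/mol. A margin of 0.2 kcal/mol around the electronic barrier less 1.6 kcal/mol took in at least four in five of these reactions: keep it for a further reaction. 25.1 kcal/mol less 1.6 kcal/mol leaves 23.5 kcal/mol; computed: 23.7 kcal/mol; the gap, 0.2 kcal/mol, lies inside the margin.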